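`Clc1ccccc1[C:4]#[N+:2][O-:6].CS[C:3]#[C:5]C`

The ring in which the bonds change holds five reacting atoms at the saddle point: C4, N2, O6, C3 and C5, as labelled in `Clc1ccccc1[C:4]#[N+:2][O-:6].CS[C:3]#[C:5]C>>CS[c:3]1[o:6][n:2][c:4](-c2ccccc2Cl)[c:5]1C`.

The step drawn here, read from left to right, is a 1,3-dipolar cycloaddition of a nitrile oxide to an alkyne.

Which atoms meet? In `[O-:6][N+:2]#[C:4]c1ccccc1Cl`, C4 carries the chlorophenyl ring and a triple bond to N2, and N2 carries O6. C4, N2 and O6 make up a chain of three atoms, with C4 and O6 at its two ends. In `C[C:5]#[C:3]SC`, C3 carries the sulfur of the methylthio group, C5 carries the methyl group, and C3 and C5 share a triple bond. Two bonds form, C4-C5 and O6-C3. In `CS[c:3]1[o:6][n:2][c:4](-c2ccccc2Cl)[c:5]1C` the ring runs from O6 to N2, on to C4, C5 and C3, and back to O6.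

How high is the barrier to this change, and how much energy lies between the two sides? The saddle point and the minima on both sides were optimised at B3LYP-D3(BJ)/def2-SVP, and every other level here is a single point on those structures. Here the level is B3LYP-D3(BJ)/def2-SVP in the gas phase, energies are told in electronic energy and a barrier is measured from the separated molecules, save where something else is named. The optimised saddle point gives a barrier that comes to 11.0 kcal/mol in electronic energy above the separated molecules at B3LYP-D3(BJ)/def2-SVP in the gas phase. For the overall change, the calculation finds a reaction energy of -77.3 kcal/mol in electronic energy between the separate, relaxed molecules of the two sides at B3LYP-D3(BJ)/def2-SVP in the gas phase.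

What do these numbers become when the structures stay and the level changes? Take M06-2X/def2-TZVP. A single point on each structure assigns the step a barrier that comes to 19.8 kcal/mol in electronic energy above the separated molecules at M06-2X/def2-TZVP//B3LYP-D3(BJ)/def2-SVP in the gas phase. For the overall change, these single points yield a reaction energy of -75.8 kcal/mol in electronic energy between the separate, relaxed molecules of the two sides at M06-2X/def2-TZVP//B3LYP-D3(BJ)/def2-SVP in the gas phase. How large is the shift in the barrier? Going from B3LYP-D3(BJ)/def2-SVP to M06-2X/def2-TZVP//B3LYP-D3(BJ)/def2-SVP, in electronic energy in the gas phase, raises the barrier, counted from the separated molecules, by 8.8 kcal/mol.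

And at PBE0-D3(BJ)/def2-TZVP, the remaining level? Single points on the same structures assign the step a barrier that comes to 14.6 kcal/mol in electronic energy above the separated molecules at PBE0-D3(BJ)/def2-TZVP//B3LYP-D3(BJ)/def2-SVP in the gas phase. The overall change comes out as a reaction energy of -79.8 kcal/mol in electronic energy between the separate, relaxed molecules of the two sides at PBE0-D3(BJ)/def2-TZVP//B3LYP-D3(BJ)/def2-SVP in the gas phase. What is the shift in the barrier here? Going from B3LYP-D3(BJ)/def2-SVP to PBE0-D3(BJ)/def2-TZVP//B3LYP-D3(BJ)/def2-SVP, in electronic energy in the gas phase, raises the barrier, counted from the separated molecules, by 3.6 kcal/mol.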